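`C/[N:3]=[C:1](\C(F)(F)F)[O:2][c:5]1ccc([N+](=O)[O-])cc1>>C[N:3]([C:1](C(F)(F)F)=[O:2])[c:5]1ccc([N+](=O)[O-])cc1`

`CCC(=O)c1cc[c:5]([O:2]/[C:1](C(F)(F)F)=[N:3]/C)cc1>>CCC(=O)c1cc[c:5]([N:3](C)[C:1](C(F)(F)F)=[O:2])cc1`

As drawn, from left to right, either reaction is a Chapman rearrangement.

The nitro member and the propanoyl member share one reacting core: an aryl imidate in which the ring carbon C5 carries O2, O2 is joined to C1, and C1 bears a trifluoromethyl group and stands in a double bond to N3, which bears a methyl group. The bond changes are the same in both reactions. The C5-N3 bond forms and the C5-O2 bond breaks, which moves the aryl ring from oxygen to nitrogen. In the drawn structures, O2-C1 rises to a double bond and C1-N3 drops to a single bond. The one group that is changed is a ring substituent: the nitro member has a nitro group, attached through its nitrogen, and the propanoyl member has a propanoyl group, a ketone carbonyl with an ethyl chain, attached through its carbonyl carbon. In each molecule this group stands para to C5. It is therefore further off than any atom next to a reacting centre, and none of its own bonds changes as drawn. Each product is a tertiary trifluoroacetamide: N3 bears the methyl group, the aryl ring through C5, and C1, which is now a carbonyl carbon with O2 as its oxygen.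

The level B3LYP-D3(BJ)/def2-SVP and the gas phase apply to every barrier here; both members' barriers are counted from the reactant at its lowest located minimum; both kinds of energy rest on the geometries computed at B3LYP-D3(BJ)/def2-SVP, and the harmonic frequencies are computed there too; gaps of 1.0 kcal/mol or less are left uncalled; a zero-point-corrected energy holds the electronic energy and the zero-point energy of the harmonic vibrations.

In electronic energy the barrier is 40.5 kcal/mol for the nitro member and 41.9 kcal/mol for the propanoyl member; between the two lies a gap of 1.4 kcal/mol, the nitro member being the lower.

For the nitro member the barrier in the zero-point-corrected energy is 39.0 kcal/mol, for the propanoyl member it is 40.0 kcal/mol; the gap, 1.0 kcal/mol, is too close to call.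

Going from electronic energy to the zero-point-corrected energy, the barrier of the nitro member moves by -1.5 kcal/mol, that of the propanoyl member by -1.9 kcal/mol; the gap between the two, counted as the propanoyl member's barrier less the nitro member's, changes from +1.4 kcal/mol to +1.0 kcal/mol, by 0.4 kcal/mol.

With 178 pairs of 132 reactions of this class counted, by size, the median move is 1.6 kcal/mol for a barrier and 0.2 kcal/mol for a gap, and eight gaps of ten move by 0.3 kcal/mol or less; the order that is called in electronic energy, in 99 pairs, stands in the zero-point-corrected energy in 86, is turned round in none and is too close to call in 13; this pair is among those counted.

When a further pair of the class is taken up, the gap in electronic energy stands for the gap in the zero-point-corrected energy, give or take 0.3 kcal/mol in eight cases of ten; against a gap's 0.2 kcal/mol, a barrier's own median move is 1.6 kcal/mol: twice as much or more; none of these numbers says how accurate the harmonic treatment is.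

The gap of this pair moves by 0.4 kcal/mol, which lies beyond the 0.3 kcal/mol that covers eight cases of ten; the order of the two is called in electronic energy and too close to call in the zero-point-corrected energy.

How often such an estimate holds was counted on some computed cases of the class; for further cases it may hold less often.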